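`C[C:9]1=[C:11](C(F)(F)F)[C@@:2]2(F)[C:3](=O)[O:5][C@@H:7]1[CH:4]=[CH:8]2`

I start with the drawing. C2 carries a fluorine and is bonded to C3, C8 and C11. C3 is a carbonyl carbon, and O5 links it to C7, so C3 and O5 form a bridge between C2 and C7. C7 carries a hydrogen and is bonded to C4 and C9. C9 carries a methyl group and C11 a trifluoromethyl group, and these two carbons share a double bond. C4 and C8 share the other double bond. So the fluorine and the hydrogen stand directly on the two carbons that hold the bridge.

I write the step down now: `C[C:9]1=[C:11](C(F)(F)F)[C@@:2]2(F)[C:3](=O)[O:5][C@@H:7]1[CH:4]=[CH:8]2>>O=[C:3]=[O:5].C[c:9]1[cH:7][cH:4][cH:8][c:2](F)[c:11]1C(F)(F)F`. The step drawn here, read from left to right, is a retro-Diels-Alder loss of carbon dioxide from the bicyclic adduct of a 2-pyrone and an alkyne.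

Two bonds break: C2-C3 and C7-O5. The bridge leaves as carbon dioxide. In the product ring, the methyl group, the trifluoromethyl group and the fluorine stand on neighbouring carbons: C9, C11 and C2. That settles the atoms. Now I need the energy. How high is the saddle point, and from where do I count it?

Barriers are counted from the reactant at its lowest located minimum; unless something else is named they are given in electronic energy, in the gas phase, at ωB97M-V/def2-TZVP//B3LYP-D3(BJ)/def2-SVP. The loss of carbon dioxide has a barrier in electronic energy above the reactant at its lowest located minimum at ωB97M-V/def2-TZVP//B3LYP-D3(BJ)/def2-SVP in the gas phase that comes to 21.3 kcal/mol.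

Next, the starting point. One molecule starts this step. The minimum at the reactant end of the path is a starting point of its own. What does a count from there give? The step shows a barrier in electronic energy above the minimum at the reactant end of the path at ωB97M-V/def2-TZVP//B3LYP-D3(BJ)/def2-SVP in the gas phase that comes to 21.3 kcal/mol.

Now the level of theory. I keep the geometries as they are and change only the level. What does each level give? The barrier in electronic energy above the reactant at its lowest located minimum in the gas phase, always with the saddle point and the minima on both sides as optimised at B3LYP-D3(BJ)/def2-SVP, comes to 16.2 kcal/mol at B3LYP-D3(BJ)/def2-SVP, 15.9 kcal/mol at B3LYP/6-31G(d), 21.2 kcal/mol at M06-2X/6-311+G(d,p), 20.3 kcal/mol at ωB97X-D/def2-TZVP and 21.3 kcal/mol at ωB97M-V/def2-TZVP.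

I go through the shifts one at a time. Going from B3LYP-D3(BJ)/def2-SVP to B3LYP/6-31G(d)//B3LYP-D3(BJ)/def2-SVP, in electronic energy in the gas phase, moves the barrier, counted from the reactant at its lowest located minimum, by 0.3 kcal/mol, which counts as about the same. Next, going from B3LYP-D3(BJ)/def2-SVP to M06-2X/6-311+G(d,p)//B3LYP-D3(BJ)/def2-SVP, in electronic energy in the gas phase, raises the barrier, counted from the reactant at its lowest located minimum, by 5.0 kcal/mol. Then, going from B3LYP-D3(BJ)/def2-SVP to ωB97X-D/def2-TZVP//B3LYP-D3(BJ)/def2-SVP, in electronic energy in the gas phase, raises the barrier, counted from the reactant at its lowest located minimum, by 4.1 kcal/mol.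

That leaves one question: where does the step lead?

The step has a reaction energy in electronic energy between the minima at the two ends of the path at B3LYP-D3(BJ)/def2-SVP in the gas phase that comes to -54.5 kcal/mol. The step shows a reaction energy in electronic energy between the minima at the two ends of the path at ωB97M-V/def2-TZVP//B3LYP-D3(BJ)/def2-SVP in the gas phase that comes to -49.0 kcal/mol.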